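Seeing `O=C1CC[N+:1](=[CH2:9])[N-:3]1.COC(=O)[CH:5]=[CH2:7]>>COC(=O)[C@@H:5]1[CH2:9][N:1]2CCC(=O)[N:3]2[CH2:7]1`, the forecaster thought at once of matching polarities. As drawn, from left to right, this step is a 1,3-dipolar cycloaddition of an azomethine imine to an alkene. Partner A is `[CH2:9]=[N+:1]1CCC(=O)[N-:3]1`, which bears N1, N3 and C9, and partner B is `[CH2:7]=[CH:5]C(=O)OC`, which bears C5 and C7.

The structures can be read before anything is computed. The ring of partner A has five atoms. In that ring N1 bears the positive formal charge and a double bond to C9, while N3 bears the negative formal charge and the bond to the ring carbonyl. Partner B has the double bond C5-C7, with the ester group on C5. Two bonds form, C9-C5 and N3-C7, and C9-N1 and C5-C7 each drop to a single bond. The drawn product `COC(=O)[C@@H:5]1[CH2:9][N:1]2CCC(=O)[N:3]2[CH2:7]1` holds two five-membered rings. These two rings share N1 and N3.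

The forecaster reasoned that C9 would be the electrophilic end of the dipole and N3 its nucleophilic end. The forecaster expected the adjacent carbonyl to temper the charge on N3. On the alkene, C7 should be the electrophilic position, and C5 should be the place where developing negative character is best stabilized. Nucleophilic nitrogen should therefore seek the terminal alkene carbon, and the dipole carbon should seek the ester-bearing one. The forecaster reasoned that the ester group would pull electron density from the alkene, so that donation from the dipole would dominate. It expected N3-C7 to be the more advanced bond and the shorter one, with C9-C5 clearly longer. The forecaster argued that carbon-nitrogen bonds should be intrinsically shorter than carbon-carbon bonds. The forecaster judged that partners of this type should react readily, and it expected the climb from their complex to reflect that. The forecaster pictured both forming bonds still long and both partners only modestly distorted, and it concluded that the transition state would be early.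

Three questions now go to the calculation: how high the climb is, how long the forming bonds are, and where on the path the saddle point lies. The transition state under discussion is exo, with the ester carbonyl group s-trans to the C5-C7 double bond. Energies are given in electronic energy at ωB97M-V/def2-TZVP//B3LYP-D3(BJ)/def2-SVP in the gas phase and a barrier is counted from the complex of the two partners, unless something else is named.

The climb to this transition state comes out as a 13.0 kcal/mol barrier at ωB97M-V/def2-TZVP//B3LYP-D3(BJ)/def2-SVP in the gas phase, in electronic energy, above the complex of the two partners. The blind forecast of 10.0 kcal/mol for the barrier in electronic energy above the complex of the two partners at ωB97M-V/def2-TZVP//B3LYP-D3(BJ)/def2-SVP in the gas phase proved 3.0 kcal/mol too low. The whole path, from one end to the other, carries a -35.5 kcal/mol reaction energy at ωB97M-V/def2-TZVP//B3LYP-D3(BJ)/def2-SVP in the gas phase, in electronic energy, between the minima at the two ends of the path.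

The cost of reaching the saddle point can be divided between the partners. The electronic distortion energy of partner A at B3LYP-D3(BJ)/def2-SVP in the gas phase, 11.7 kcal/mol, is larger than that of partner B, 9.1 kcal/mol. Set against these costs is an electronic interaction energy of -18.9 kcal/mol between the two distorted partners at the transition state at B3LYP-D3(BJ)/def2-SVP in the gas phase. Among the frontier orbitals, the gap from the HOMO of partner B to the LUMO of partner A at B3LYP-D3(BJ)/def2-SVP, 5.9 eV, is larger than the gap from the HOMO of partner A to the LUMO of partner B at B3LYP-D3(BJ)/def2-SVP, 4.8 eV.

The geometry of the saddle point comes next. The optimised structure has C9-C5 at 2.26 Å at the transition state. The forecast of 2.35 Å for C9-C5 proved 0.09 Å too long, which counts as a hit. At the other terminus the structure has N3-C7 at 2.09 Å. The forecast of 2.05 Å for N3-C7 proved 0.04 Å too short, which counts as a hit. For comparison, the finished ring has C9-C5 at 1.55 Å at the product end of the path and N3-C7 at 1.45 Å.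

Lengths alone leave the position on the path open, and bond orders give a second measure. Here the charges are IAO charges and the bond orders are of Wiberg's kind, in the IAO basis, at B3LYP-D3(BJ)/def2-SVP. The saddle point has C9-C5 with a bond order of 0.33 at the transition state and N3-C7 with a bond order of 0.40. The two bonds of the drawn dipole and alkene stand beside them, with C9-N1 with a bond order of 1.41 and C5-C7 with a bond order of 1.45. Along the path the bonds change in one stage, and along the path N3-C7 and C9-C5 change together. This route carries a synchronicity of 0.93 at the transition state. C9-C5 has covered 34% of the way to its product bond order at the transition state, and N3-C7 has covered 40% of the way to its product bond order. The two forming bonds have made 37% of their change in bond order on average. The blind forecast that the transition state would be early holds: the transition state is early.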